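Student: Looking only at the two structures, how high a barrier, and what kind of transition state, would you guess for this ring closure, and how does the guess compare with the calculation?

Let me take you through it the way a forecaster did who saw nothing but the drawings. The forecaster thought at once of a dipole meeting a triple bond, with both new bonds expected to close in a single transition state. It reasoned that a plain, unsubstituted alkyne should offer only a mediocre orbital match, so that the climb should be that of an unactivated thermal case. The trifluoromethyl group on the ring was expected to help only slightly. The forecaster argued that counting from the weakly bound complex should add a bit to the height. On the geometry, the forecaster reasoned that the nitrogen carrying the aryl ring should be the less reactive end of the dipole, because its lone pair was thought to be shared with the ring. The terminal nitrogen was expected to be the more reactive end, so its new bond should be the shorter of the two at the saddle point. Finally, the forecaster judged that turning a dipole and a triple bond into such a ring should release a great deal of energy, so the transition state should come before much bond making has happened.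

Now to the molecules themselves. To fix the names, partner A is `[N-:8]=[N+:9]=[N:1]c1ccc(C(F)(F)F)cc1`, which bears N1, N8 and N9, and partner B is `[CH:7]#[CH:3]`, which bears C3 and C7. In the drawn structures N1 is the nitrogen attached to the aryl ring, N9 is the central nitrogen with the formal positive charge, and N8 is the terminal nitrogen with the formal negative charge. Two bonds have to form: N1-C7 forms and N8-C3 forms, which gives the five-membered ring of the product `FC(F)(F)c1ccc(-n2ccnn2)cc1`.

Begin with the geometry of the saddle point. The optimised structure has an N1-C7 distance of 2.22 Å at the transition state. On that distance, the forecast of 2.30 Å for N1-C7 is 0.08 Å longer than the calculated value and counts as a hit. At the other end of the dipole the calculation finds an N8-C3 distance of 2.12 Å. The forecast of 2.15 Å for N8-C3 is 0.03 Å longer than the calculated value and counts as a hit. For scale, the finished ring shows an N1-C7 distance of 1.37 Å at the product end of the path and an N8-C3 distance of 1.36 Å.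

Distances are one way to ask how much bonding there is; bond orders are another. A word on definitions: bond orders are Wiberg bond orders in the IAO basis and charges are IAO charges, at B3LYP-D3(BJ)/def2-SVP. Set side by side, the bond order of N8-C3 at the transition state, 0.33, is larger than that of N1-C7, 0.27. The triple bond of partner B appears as C7-C3 with a bond order of 2.60 at the transition state. The two forming bonds have made 23% of their change in bond order on average. As to where on the path the saddle point lies, the blind forecast that the transition state would be early holds: this is an early transition state.

What remains is the height of the climb, and for that you need to know how the energies are counted: unless something else is named, an energy here is an electronic energy at ωB97M-V/def2-TZVP on geometries from B3LYP-D3(BJ)/def2-SVP in the gas phase, and a barrier is counted from the complex of the two partners. The ring closure comes with a -69.1 kcal/mol reaction energy in electronic energy between the minima at the two ends of the path at ωB97M-V/def2-TZVP//B3LYP-D3(BJ)/def2-SVP in the gas phase. To reach the saddle point the pair has to pass a barrier in electronic energy above the complex of the two partners at ωB97M-V/def2-TZVP//B3LYP-D3(BJ)/def2-SVP in the gas phase that comes to 22.6 kcal/mol. Against this value, the blind forecast of 20.5 kcal/mol for the barrier in electronic energy above the complex of the two partners at ωB97M-V/def2-TZVP//B3LYP-D3(BJ)/def2-SVP in the gas phase lies 2.1 kcal/mol under the calculated value.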